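The two reactants, `[O:1]=[C:10]1[CH:2]=[C:7](Cl)[O:6][C:9]1=[O:8]` and `[O:1]=[C:10]1[CH:2]=[C:7](C(F)F)[O:6][C:9]1=[O:8]`, are five-membered rings, and they differ in one place. The chloro member has chlorine on C7, and the difluoromethyl member has a difluoromethyl group there. C7 is joined to O6 and C2. O6 is joined in turn to C9, which carries O8 and is bonded on its other side to C10, and C10 carries O1. O6-C9 and C9-C10 both break, and C9 leaves with O8 as carbon monoxide, `[C-]#[O+]`. O6-C7 and C2-C10 rise to double bonds, C9-O8 rises to a triple bond and C2-C7 drops to a single bond, giving `[O:1]=[C:10]=[CH:2][C:7](=[O:6])Cl` in the one member and `[O:1]=[C:10]=[CH:2][C:7](=[O:6])C(F)F` in the other. The varied group stands directly on C7, an atom whose bonds change.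

What should this one change do to the barrier? The forecaster reasoned that C7 would acquire carbonyl character once O6 pulled away from C9. It reasoned that the chloro member would end with an acyl chloride-type carbonyl, which it judged a less favourable setting than a ketone. The forecaster expected the difluoromethyl member to end as an ordinary ketone, with its fluorines one atom further off. The forecaster expected the difluoromethyl member to have the lower barrier, and it guessed a figure for the gap.

The level is ωB97M-V/def2-TZVP//B3LYP-D3(BJ)/def2-SVP in the gas phase and the energies are given in electronic energy, unless something else is named; a barrier is counted from the reactant at its lowest located minimum. The blind forecast that the difluoromethyl member would have the lower barrier does not hold: the barrier in electronic energy above the reactant at its lowest located minimum at ωB97M-V/def2-TZVP//B3LYP-D3(BJ)/def2-SVP in the gas phase for the difluoromethyl member, 24.6 kcal/mol, is higher than that for the chloro member, 18.4 kcal/mol. Set side by side, the barrier in electronic energy above the reactant at its lowest located minimum at ωB97M-V/def2-TZVP//B3LYP-D3(BJ)/def2-SVP in the gas phase of the chloro member lies 6.2 kcal/mol below that of the difluoromethyl member. The blind forecast of 1.5 kcal/mol for the gap by which the difluoromethyl member would lie below the other, both barriers taken in electronic energy above the reactant at its lowest located minimum at ωB97M-V/def2-TZVP//B3LYP-D3(BJ)/def2-SVP in the gas phase, came out 7.7 kcal/mol too large.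

Now the two transition states, one bond at a time. The group stands on C7, and O6 is the neighbour of C7. The bond to ask about next is O6-C9, the one that ends at O6. O6-C9 at the transition state of the difluoromethyl member, 2.07 Å, is shorter than that bond at the transition state of the chloro member, 2.13 Å. The other breaking bond is C9-C10, with C10 joined to C2 and C2 joined to C7. In the same pair of saddle points, C9-C10 at the transition state of the difluoromethyl member, 2.01 Å, is longer than that bond at the transition state of the chloro member, 1.91 Å.

How far has each bond come? By bond order is meant the Wiberg bond order in the IAO basis, at B3LYP-D3(BJ)/def2-SVP. The mean share of their change in bond order that the two breaking bonds have made at the transition state of the difluoromethyl member, 64%, and that at the transition state of the chloro member, 62%, are about the same. Taking each member in turn, at the transition state of the difluoromethyl member, O6-C9 is further along than C9-C10, and at the transition state of the chloro member, O6-C9 is further along than C9-C10. Where along the path do the saddle points stand? The transition state is late in both members. How evenly do the two breaking bonds change within one member? The synchronicity at the transition state of the chloro member, 0.72, is smaller than that at the transition state of the difluoromethyl member, 0.82.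

Where does the step end? Both members end as an open chain and carbon monoxide. The reaction energy in electronic energy between the separate, relaxed molecules of the two sides at ωB97M-V/def2-TZVP//B3LYP-D3(BJ)/def2-SVP in the gas phase for the difluoromethyl member, 9.9 kcal/mol, is higher than that for the chloro member, 1.8 kcal/mol. One more pair of barriers remains. The barrier in electronic energy above the reactant at its lowest located minimum at B3LYP-D3(BJ)/def2-SVP in the gas phase for the difluoromethyl member, 23.9 kcal/mol, is higher than that for the chloro member, 17.6 kcal/mol.

Does the C9-C10 distance at the transition state go along with the barrier in this pair?

In this pair the lower barrier in electronic energy above the reactant at its lowest located minimum at ωB97M-V/def2-TZVP//B3LYP-D3(BJ)/def2-SVP in the gas phase goes with the shorter C9-C10 distance at the transition state.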